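`C[Si](C)(C)C[C:9]#[N+:8][CH-:7][C:3](C)=[O:1]>>C[Si](C)(C)C[c:9]1[o:1][c:3](C)[cH:7][n:8]1`

`CC(C)(C)[C:9]#[N+:8][CH-:7][C:3](C)=[O:1]>>CC(C)(C)[c:9]1[o:1][c:3](C)[cH:7][n:8]1`

One class holds both reactions shown: taken from left to right as drawn, either one is a ring closure of a C-acyl nitrile ylide to an oxazole.

One group is all that separates these two reactions: the (trimethylsilyl)methyl member has a (trimethylsilyl)methyl group on C9, the tert-butyl member a tert-butyl group on C9. On the left-hand side of both stands an open chain. C9 is triple-bonded to N8, which carries a positive formal charge; N8 is joined to C7, a carbon with one hydrogen and a negative formal charge; C7 is joined to C3, the carbonyl carbon of an acetyl group, with O1 as its oxygen. On the right-hand side of both stands an oxazole, a five-membered ring with no formal charges. O1, C3, C7, N8 and C9 make up that ring, in that sequence. The one new bond is C9-O1, and no connection between atoms is lost. In the Kekulé form of the ring, C3-O1 drops to a single bond, C7-C3 rises to a double bond, and C9-N8, triple on the left, is a double bond on the right. The changed group sits directly on C9, an atom whose bonds change, on both sides. Its attached atom is a methylene carbon bearing the silicon in the (trimethylsilyl)methyl member, and a quaternary carbon in the tert-butyl member.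

Reactants and products keep their gas-phase structures, and the solvent model is applied to these in a single-point calculation; only the medium changes; the reaction energies stay electronic and at B3LYP-D3(BJ)/def2-SVP; right-hand side less left-hand side, taken between the reactant and the product, each at its lowest located minimum: that is either member's reaction energy; two reaction energies within 1.0 kcal/mol of each other are too close to call; otherwise the more negative one is named as the lower.

The (trimethylsilyl)methyl member's reaction energy in the gas phase amounts to -34.0 kcal/mol, the tert-butyl member's to -40.0 kcal/mol; the two differ by 6.0 kcal/mol, with the tert-butyl member the lower.

The (trimethylsilyl)methyl member has a reaction energy of -32.2 kcal/mol in a conductor-like polarizable continuum model of acetonitrile, the tert-butyl member one of -38.2 kcal/mol: the tert-butyl member is lower in reaction energy by 6.0 kcal/mol.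

Subtracting the (trimethylsilyl)methyl member's reaction energy from the tert-butyl member's gives the energy of a formal exchange: the tert-butyl member's reaction forwards, the (trimethylsilyl)methyl member's backwards.

Between the gas phase and the conductor-like model of acetonitrile the shifts in reaction energy are +1.8 kcal/mol for the (trimethylsilyl)methyl member, +1.8 kcal/mol for the tert-butyl member; the difference is -6.0 kcal/mol both times: unchanged to the tenth.

The count for this class covers 40 pairs built from 41 reactions: the median shift of a reaction energy is 1.2 kcal/mol in size, the median change of a difference 0.6 kcal/mol; eight in ten differences change by 0.8 kcal/mol or less; a lower member can be named in the gas phase in 29 pairs: in the conductor-like model of acetonitrile the same member is lower in 26, the other in none, and the call is too close in 3; this pair is one of the pairs counted for the class.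

For a pair of the class that was not counted, the difference in the gas phase is kept as the estimate in the conductor-like model of acetonitrile, with 0.8 kcal/mol either way covering eight cases out of ten; in 26 of the 29 ranked pairs the lower member stays the same; a difference changes by 0.6 kcal/mol in the median, a reaction energy on its own shifts by 1.2 kcal/mol: at least twice as much; the accuracy of the continuum model is not what these counts test.

In this pair the difference is the same to the tenth at both settings, within the rule's 0.8 kcal/mol; the tert-butyl member stays the lower member, in the gas phase and in the conductor-like model of acetonitrile.

How often such an estimate holds was counted on some computed cases of the class; for further cases it may hold less often.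

B3LYP-D3(BJ)/def2-SVP puts the gas-phase reaction energies too high: on the same geometries ωB97M-V/def2-TZVP gives -42.2 kcal/mol for the (trimethylsilyl)methyl member and -48.0 kcal/mol for the tert-butyl member.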